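The bonds to be made and broken are read from the reaction as drawn: `C[c:4]1[n:8][n:1][cH:2][n:6][n:9]1.C[Si](C)(C)C[C:7]#[CH:5]>>C[Si](C)(C)C[C:7]1=[CH:5][C@@:4]2(C)[N:8]=[N:1][C@@H:2]1[N:6]=[N:9]2`. As drawn, from left to right, this step is a Diels-Alder reaction of an azine with an alkyne. Two bonds form, C4-C5 and C2-C7, and each joins a ring carbon of the azine to a carbon of the alkyne. The azine `C[c:4]1[n:8][n:1][cH:2][n:6][n:9]1` is a six-membered ring of four nitrogen atoms and two carbon atoms, in which two nitrogen atoms separate C4 from C2 on either path around the ring. C4 carries a methyl group and C2 carries a hydrogen atom. The alkyne `[CH:5]#[C:7]C[Si](C)(C)C` is terminal: C5 carries a hydrogen atom, and C7 carries a methylene group that ends in a trimethylsilyl group. No pair of atoms bonded on the reactant side comes apart in the drawing. The C5-C7 triple bond drops to a double bond. C4-N8, C4-N9, N1-C2 and N6-C2 each drop to a single bond. N8-N1 and N9-N6 each rise to a double bond. The product `C[Si](C)(C)C[C:7]1=[CH:5][C@:4]2(C)[N:9]=[N:6][C@H:2]1[N:1]=[N:8]2` is one bicyclic molecule, with C4 and C2 as its bridgeheads and three two-atom bridges between them, built on N8-N1, N9-N6 and C5-C7. Both bridgeheads are stereocentres as drawn. The two reaction energies told here are taken between the separate, relaxed molecules of the two sides, as the product side's energy less the reactant side's; energies, geometries and harmonic frequencies alike come from B3LYP-D3(BJ)/def2-SVP, gas phase; the class is one in which two molecules become one. This step's reaction energy: -40.8 kcal/mol in electronic energy, -37.0 kcal/mol with zero-point energy; the correction is +3.8 kcal/mol. The correction is a change in zero-point energy, the energy that every vibration keeps even at absolute zero: two molecules end as one, so free motion has turned into further vibrations, and the product side holds more zero-point energy. Taking every class together, over 30,156 computed steps in which two molecules become one, none larger than 28 non-hydrogen atoms, the corrections have their median at +4.5 kcal/mol; +3.4 kcal/mol to +5.6 kcal/mol holds four in five; a step of an unknown class can go by the rule by the count of molecules: add 4.5 kcal/mol to its electronic reaction energy, with a margin of 1.1 kcal/mol. That margin comes from the classes counted, most of them cycloadditions, and holds less often outside them. +3.5 kcal/mol is the median correction of 182 counted steps of this one class; four in five of them lie from +3.0 kcal/mol to +3.9 kcal/mol; the step told here stands inside that range. To estimate the reaction energy with zero-point energy of a further step of this class, add 3.5 kcal/mol to its electronic reaction energy and allow a margin of 0.5 kcal/mol, that range's farthest reach from its median, which covers at least four in five of the counted steps; the two margins come from how far the corrections scatter; the error of the level itself is in neither. Here the rule by the count of molecules yields -36.3 kcal/mol and the calculation -37.0 kcal/mol: a gap of 0.7 kcal/mol, inside that rule's margin of 1.1 kcal/mol. The class's rule on this step: -40.8 kcal/mol plus 3.5 kcal/mol gives -37.3 kcal/mol, which lies 0.3 kcal/mol from the computed -37.0 kcal/mol, inside the class's margin of 0.5 kcal/mol; the nearer estimate is the class's.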